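Going from left to right in `CCc1cccc([C:3]#[N+:1][S-:7])c1.Cl[C:2]#[CH:8]>>CCc1cccc(-[c:3]2[n:1][s:7][c:2](Cl)[cH:8]2)c1`, two new bonds have to be made, C3-C8 and S7-C2. Nothing has to break outright. What gives way is bond order: C3-N1 and C8-C2 are both triple bonds on the left, and each ends up as a bond inside the new ring on the right.

Start with the left-hand partner, `CCc1cccc([C:3]#[N+:1][S-:7])c1`. It carries a chain of three atoms, C3, N1 and S7, on a benzene ring. As drawn, N1 bears a formal plus charge and S7 a formal minus charge. C3 is the atom tied to the benzene ring, and that ring also carries an ethyl group in the meta position. The two ends of the chain, C3 and S7, are the atoms that take on new partners.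

The other partner, `[CH:8]#[C:2]Cl`, has two carbons, C2 with the chlorine and C8 with the hydrogen. The two ends of its triple bond differ, so the pair has two ways to join. The product as drawn has one of them: C3 joins C8, the carbon with the hydrogen, and S7 joins C2, the carbon with the chlorine. The chlorine therefore stands on the ring carbon next to sulfur, and C8 keeps its hydrogen between C3 and C2.

The product as drawn holds a five-membered ring with one nitrogen, one sulfur and three carbons. It shows no formal charges. The benzene ring and the ethyl group come through as drawn, with none of their bonds touched.

How high is the barrier to this ring closure?

Each number in a solvent rests on single points at the gas-phase geometries, in electronic energy at B3LYP-D3(BJ)/def2-SVP, and is set against the gas phase; the barrier is counted from the complex of the two partners; up to 0.5 kcal/mol counts as about the same.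

The calculation gives a barrier of 13.4 kcal/mol in the gas phase.

With the conductor-like model, acetonitrile raises the barrier by 1.5 kcal/mol; toluene raises it by 0.8 kcal/mol.

With SMD, acetonitrile raises the barrier by 1.2 kcal/mol; toluene raises it by 0.7 kcal/mol.

Which of the two continuum models is used, the conductor-like one or SMD, moves the barrier by no more than 0.5 kcal/mol for either solvent.

The charges are IAO charges.

The labelled atoms are C3, N1 and S7 of the chain on the benzene ring, and C2 and C8 of the chlorine-bearing triple bond; C3-C8 and S7-C2 form, while C3-N1 and C8-C2 lose bond order.

The labelled atoms bear about as much charge, whatever its sign, at the transition state as at the reactant end of the path.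

Take 100 steps computed alike whose labelled atoms bear about as much charge, signs aside, at the transition state: acetonitrile in the conductor-like model lowers the barrier in 46 of them, leaves it about the same in 36 and raises it in 18; this step is among the 18 with the higher barrier; in SMD acetonitrile raises this step's barrier.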